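How high is the barrier of the step drawn below, and what does its transition state look like?

Let us begin with the drawn structures: `c1(Cn2c3c(n(C)c(=O)[nH:9][c:7]3=[O:1])nc2S)ccc(cc1)Cl.C[OH:8]>>Sc1nc2c([c:7]([n:9]c(=O)n2C)[OH:1])n1Cc1ccc(Cl)cc1.C[OH:8]`. In the substrate N9 carries H9, and its neighbour C7 carries O1 as a carbonyl oxygen. In the methanol O8 carries H8. On the right the former H8 sits on O1, the former H9 sits on O8, and N9 carries no hydrogen. So O1-H8 and H9-O8 form, while N9-H9 and H8-O8 break. The chlorobenzyl group and the thiol group are drawn the same on both sides.

The step is a proton shift from a nitrogen to the oxygen of the carbonyl group beside it, with methanol carrying the proton.

Before any calculation, a forecast can be made from these drawings. The forecaster was given the drawings, the changing bonds, the method and the questions, and no number. The forecaster pictured the methanol as a bridge between N9 and O1 in one cyclic arrangement. The forecaster reasoned that the two carbonyl groups beside N9 would make H9 fairly acidic. It thought that the fused imidazole ring would make O1 a reasonable base. The forecaster expected both features to help the relay. The forecaster reasoned that the product would lie uphill and that the transition state should feel this. The forecaster expected the loss of stretching zero-point energy at the two moving protons to lower the barrier, and it expected only a small entropy change. The forecaster concluded with one figure for the free energy barrier. For the geometry the forecaster expected a somewhat late transition state with N9-H9 stretched. The forecaster reasoned that H9-O8 would be shorter than N9-H9 because bonds to oxygen were shorter and O8 had to hold on to the proton as it gave up H8.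

Now for the calculation itself.

The neural network potential OrbMol v2 gave both geometries and energies. The potential was fitted to ωB97M-V with def2-TZVPD. A small network taught on like steps at the potential's target DFT level corrected each electronic energy.

For all that comes next, barriers are counted from the complex of both partners, as gas-phase free energy (298 K, 1 atm, low modes treated after Grimme).

Your first question was the height, and the substrate and the methanol face a 16.3 kcal/mol barrier. The blind guess of 17.0 kcal/mol for the barrier lies 0.7 kcal/mol over the calculated value. The step as a whole comes with a reaction energy of 11.6 kcal/mol from one end of the path to the other, with the products together as one complex. A single arrangement and conformer of the partners was followed, and a lower one may exist.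

Your second question concerns the geometry, so we set the pictures side by side. The reactant shows N9-H9 of length 1.02 Å at the reactant end beside an H8-O8 distance of 0.97 Å at the reactant end. The product shows O1-H8 at 1.00 Å in the path's last minimum beside an H9-O8 distance of 0.98 Å at the product end of the path.

Between these pictures stands the transition state. Around H8 it shows an H8-O8 distance of 1.15 Å at the saddle point and an O1-H8 distance of 1.29 Å at the saddle. The bond orders are of Wiberg's kind, from GFN2-xTB. For H8 the calculation yields O1-H8 with a bond order of 0.33 at the saddle point and H8-O8 with a bond order of 0.50. Within the substrate the same structure has N9-C7 with a bond order of 1.32 and C7-O1 with a bond order of 1.35. Around H9 the values are H9-O8 with a bond order of 0.58 and N9-H9 with a bond order of 0.28.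

Now the lengths around H9. On the oxygen side the computed structure has H9-O8 measuring 1.12 Å at the saddle. The guess of 1.19 Å for H9-O8 is 0.07 Å longer than the calculated value. On the nitrogen side the transition state has N9-H9 measuring 1.41 Å in the transition structure. The forecast of 1.32 Å for N9-H9 is 0.09 Å shorter than the calculated value. Thermal terms come from the potential without the correction.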